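Two bonds have to change hands in `C1=[C:4]([O-:9])[CH2:5][CH+:8]N1>>c1[nH][cH:8][cH:5][c:4]1[OH:9]`: C5-H5 breaks and O9-H5 forms. What does the drawing show around them? In the reactant `[O-:9][C:4]1=CN[CH+:8][CH2:5]1`, C5 is a ring carbon that carries H5. On one side it is bonded to C4, which bears the formally negative O9. On the other side it is bonded to C8, which is drawn with a formal positive charge and sits next to the ring nitrogen. In the product `[OH:9][c:4]1[cH:5][cH:8][nH]c1`, the former H5 stands on O9 as a hydroxyl group, and neither formal charge remains.

Which atoms take part in the transfer itself? H5, C5, C4 and O9 close a ring of four atoms at the transition state, so the hydrogen is handed between two atoms that are separated by C4 alone.

How stretched is the old bond, and how close is the new partner? For reference, the calculation gives C5-H5 measuring 1.10 Å in the reactant as the data set optimised it, and O9-H5 measuring 0.97 Å in the product as the data set optimised it. At the saddle point it gives 1.40 Å for C5-H5 and 1.44 Å for O9-H5 at the transition state.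

Distances alone do not say what share of each bond is there. What has to be known is the bond order, and a word on its definition comes beforehand: the bond orders are of Wiberg's kind, in the IAO basis and the charges are IAO charges, at B3LYP-D3(BJ)/def2-SVP on the data set's geometries. The calculation then finds a C5-H5 bond order of 0.43 at the transition state and an O9-H5 bond order of 0.33. On the share of change: C5-H5 has made 53% of its change in bond order, and O9-H5 has made 37% of its change in bond order. For the pair, the two forming and breaking bonds have made 45% of their change in bond order on average. Does the saddle point look like the reactant or like the product? By the calculation, the saddle point is central.

What of the ring bonds next to the transfer? The calculation gives an O9-C4 bond order of 1.30 at the transition state, a C8-C5 bond order of 1.24 and a C4-C5 bond order of 1.06.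

Does H5 carry charge while it sits between carbon and oxygen? The calculation gives H5 with a charge of 0.17 e in the reactant as the data set optimised it, and then H5 with a charge of 0.31 e at the transition state. For the receiving oxygen it gives O9 with a charge of -0.48 e in the reactant as the data set optimised it, and then O9 with a charge of -0.54 e at the transition state.

Now the energies can be asked for, and the convention has to be fixed beforehand: the level is B97-D3/def2-mSVP in the gas phase and the energies are given in electronic energy, unless something else is named; a barrier is counted from the reactant as the data set optimised it. The energies at B97-D3/def2-mSVP are those of the data set of Grambow, Pattanaik and Green; the set checked that the motion of the imaginary mode fits the bonds that change and reports no path followed down from the saddle point; bond orders, charges and any energy named at B3LYP-D3(BJ)/def2-SVP are ours, on the data set's geometries. The data set lists this step in the opposite direction: the side told here as the reactant is the one that it lists as the product, and the barrier told here is counted from the data set's own energies of the saddle point and of that side.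

How high is the climb through the ring of four atoms? The calculation gives a barrier in electronic energy at B97-D3/def2-mSVP in the gas phase (above the reactant as the data set optimised it) that comes to 54.6 kcal/mol. How do the two sides compare once the formal charges are gone? The calculation gives a reaction energy of -13.1 kcal/mol in electronic energy at B97-D3/def2-mSVP in the gas phase (between the two sides as the data set optimised them). And what does the way back cost? The calculation gives a reverse barrier of 67.8 kcal/mol in electronic energy at B97-D3/def2-mSVP in the gas phase (above the product as the data set optimised it).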